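`C1CC1[C:8]#[N+:5][O-:4].C[C:7](F)=[CH2:1]`

Student: If a paper quotes a barrier for this cycloaddition, how far does that number depend on the level at which it was obtained?

Tutor: Start with the bonds, and the energies will come at their proper place. Two bonds form: C8-C7 forms between the carbon end of `C1CC1[C:8]#[N+:5][O-:4]` and the substituted carbon of `C[C:7](F)=[CH2:1]`, and O4-C1 forms between the oxide oxygen and the methylene end of the alkene. Alongside these, C8-N5 drops to a double bond and C7-C1 drops to a single bond. Read the labels with care. C8 carries the cyclopropyl group. C7 carries both the methyl group and the fluorine. C1 bears only hydrogens. The product `C[C@:7]1(F)[C:8](C2CC2)=[N:5][O:4][CH2:1]1` holds a new five-membered ring, in which the oxygen is joined to the methylene carbon and the fluorinated carbon stands next to the carbon with the cyclopropyl group. At the saddle point the reacting atoms C1, C7, C8, N5 and O4 form a ring of five atoms.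

Now to your question. The saddle point and the minima on both sides were each optimised at a single level, and every other level is a single point on those same structures. To keep the conventions clear: the level is B3LYP-D3(BJ)/def2-SVP in the gas phase and the energies are given in electronic energy, unless something else is named; a barrier is counted from the separated molecules.

How high is the climb at the geometry's own level? There the computation yields a barrier in electronic energy above the separated molecules at B3LYP-D3(BJ)/def2-SVP in the gas phase that comes to 14.2 kcal/mol.

What do the other three levels say of the same set of structures? Take them by name, one at a time. With the Pople basis set the result is a barrier in electronic energy above the separated molecules at B3LYP/6-31G(d)//B3LYP-D3(BJ)/def2-SVP in the gas phase that comes to 19.3 kcal/mol. Then come the two levels with the triple-zeta basis set. One of them returns a barrier in electronic energy above the separated molecules at ωB97M-V/def2-TZVP//B3LYP-D3(BJ)/def2-SVP in the gas phase that comes to 18.8 kcal/mol. The other has a barrier in electronic energy above the separated molecules at ωB97X-D/def2-TZVP//B3LYP-D3(BJ)/def2-SVP in the gas phase that comes to 20.9 kcal/mol.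

The reaction energy deserves a paragraph of its own, in the same order. At the geometry's own level the ring closure comes with a -40.2 kcal/mol reaction energy in electronic energy between the separate, relaxed molecules of the two sides at B3LYP-D3(BJ)/def2-SVP in the gas phase. Next stands a -37.3 kcal/mol reaction energy in electronic energy between the separate, relaxed molecules of the two sides at B3LYP/6-31G(d)//B3LYP-D3(BJ)/def2-SVP in the gas phase. The third entry is a -46.8 kcal/mol reaction energy in electronic energy between the separate, relaxed molecules of the two sides at ωB97M-V/def2-TZVP//B3LYP-D3(BJ)/def2-SVP in the gas phase. The fourth is a -42.1 kcal/mol reaction energy in electronic energy between the separate, relaxed molecules of the two sides at ωB97X-D/def2-TZVP//B3LYP-D3(BJ)/def2-SVP in the gas phase.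

What remains is the size of each shift in the barrier against the geometry's own level, which is what you asked about. In electronic energy in the gas phase, the change from B3LYP-D3(BJ)/def2-SVP to B3LYP/6-31G(d)//B3LYP-D3(BJ)/def2-SVP raises the barrier, counted from the separated molecules, by 5.1 kcal/mol. In electronic energy in the gas phase, the change from B3LYP-D3(BJ)/def2-SVP to ωB97M-V/def2-TZVP//B3LYP-D3(BJ)/def2-SVP raises the barrier, counted from the separated molecules, by 4.6 kcal/mol. In electronic energy in the gas phase, the change from B3LYP-D3(BJ)/def2-SVP to ωB97X-D/def2-TZVP//B3LYP-D3(BJ)/def2-SVP raises the barrier, counted from the separated molecules, by 6.7 kcal/mol.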